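Two bonds have to be made in `O=C1CC[N+:5](=[CH2:9])[N-:8]1.CCCC[C:3]#[CH:6]>>CCCC[C:3]1=[CH:6][CH2:9][N:5]2CCC(=O)[N:8]21`: C9-C6 and N8-C3. The step drawn here, read from left to right, is a 1,3-dipolar cycloaddition of an azomethine imine to an alkyne. The azomethine imine `[CH2:9]=[N+:5]1CCC(=O)[N-:8]1` is a five-membered ring of two adjacent nitrogens, two methylene carbons and a carbonyl carbon. N5 bears the formal positive charge and a double bond to the exocyclic methylene carbon C9, while N8 bears the formal negative charge and is bonded to the carbonyl carbon. The alkyne `[CH:6]#[C:3]CCCC` is terminal: C6 carries one hydrogen and C3 carries a butyl chain. The product `CCCC[C:3]1=[CH:6][CH2:9][N:5]2CCC(=O)[N:8]12` is neutral and consists of two five-membered rings that share the nitrogen-nitrogen bond. In the new ring, C9 is a methylene carbon between N5 and C6, and C3 carries the butyl chain and is bonded to N8. C9-N5 drops to a single bond. C6-C3, triple in the alkyne, is drawn double in the product, and C6 keeps its hydrogen. The drawing shows no pair of bonded atoms parted on the product side. The comparison is of electronic energies in the gas phase; both levels are run on one set of geometries, from B3LYP-D3(BJ)/def2-SVP; each reaction energy is taken between the separate, relaxed molecules of the two sides. The reaction energy of this step is -54.2 kcal/mol at B3LYP/def2-SVP, -63.1 kcal/mol at B3LYP-D3(BJ)/def2-SVP, a shift of -8.9 kcal/mol. In this class, with 448 steps counted, the median shift is -8.1 kcal/mol and eight of ten fall between -9.6 kcal/mol and -6.9 kcal/mol; among those counted, this step lies inside that span. As to a further step of the class, take 8.1 kcal/mol off its reaction energy at B3LYP/def2-SVP to estimate the one at B3LYP-D3(BJ)/def2-SVP, allowing 1.5 kcal/mol, that span's farthest reach from its median; the margin tells how well the one level can stand in for the other in this class, not how accurate either is. For this step the rule yields -54.2 kcal/mol less 8.1 kcal/mol, that is -62.3 kcal/mol; at B3LYP-D3(BJ)/def2-SVP the calculation gives -63.1 kcal/mol; the difference, 0.8 kcal/mol, is inside the margin; taken over unchanged, the value at B3LYP/def2-SVP would lie 8.9 kcal/mol from the one at B3LYP-D3(BJ)/def2-SVP.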